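Look at the drawing before any number, class: `Br[C:8]([CH:1]=[CH2:5])=[CH2:3].CN(C)C(=O)C[CH:2]=[O:9]>>CN(C)C(=O)C[C@H:2]1[CH2:5][CH:1]=[C:8](Br)[CH2:3][O:9]1`. What sits on the reacting atoms? The diene `[CH2:5]=[CH:1][C:8](=[CH2:3])Br` carries a bromine on C8, and its two end carbons are C3 and C5. The aldehyde partner brings C2 and O9. In the first member that partner is `CN(C)C(=O)C[CH:2]=[O:9]`, and in the second it is `[O:9]=[CH:2]Cc1cc(F)cc(F)c1`. Where is the change? C2 carries a methylene, and that methylene carries the varied group, dimethylcarbamoyl in one member and 3,5-difluorophenyl in the other. So the group stands on a neighbour of a reacting atom, with the methylene between it and C2. The diene is identical in both reactions.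

Which bonds change? C5-C2 and C3-O9 are the new bonds, closing a ring of six atoms in the drawn product, while C2-O9, C1-C5 and C3-C8 each drop to a single bond and C1-C8 rises to a double bond.

What would you expect from these structures alone? The forecaster reasoned that a more electrophilic C2 would lower the barrier. It expected the carbonyl of the dimethylcarbamoyl group to pull strongly on C2 through a single methylene. The forecaster judged that the fluorines sat several bonds from C2 and would activate the aldehyde more mildly. The forecaster concluded that the dimethylcarbamoyl member would have the lower barrier, and it guessed a size for the gap.

Now you need energies: unless something else is named, an energy here is an electronic energy at ωB97M-V/def2-TZVP on geometries from B3LYP-D3(BJ)/def2-SVP in the gas phase and a barrier is counted from the separated molecules. The blind forecast that the dimethylcarbamoyl member would have the lower barrier does not hold: the barrier in electronic energy above the separated molecules at ωB97M-V/def2-TZVP//B3LYP-D3(BJ)/def2-SVP in the gas phase for the 3,5-difluorophenyl member, 24.1 kcal/mol, is lower than that for the dimethylcarbamoyl member, 25.3 kcal/mol. On the size of the gap, the blind forecast of 2.0 kcal/mol for the gap by which the dimethylcarbamoyl member would lie below the other, both barriers taken in electronic energy above the separated molecules at ωB97M-V/def2-TZVP//B3LYP-D3(BJ)/def2-SVP in the gas phase, came out 3.2 kcal/mol too large. For the one change of group, the barrier in electronic energy above the separated molecules at ωB97M-V/def2-TZVP//B3LYP-D3(BJ)/def2-SVP in the gas phase of the 3,5-difluorophenyl member lies 1.2 kcal/mol below that of the dimethylcarbamoyl member.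

Now look inside each transition state. The reacting atoms form a ring of six in both members, and both paths are endo. Which bond do you ask about? Take C5-C2, which ends on the carbon that carries the methylene and its group. Then take C3-O9, which ends on the oxygen of the same aldehyde. You need one convention here: bond orders are Wiberg bond orders in the IAO basis, at B3LYP-D3(BJ)/def2-SVP. With those two bonds in view, the two members are about the same in the C5-C2 distance, the C3-O9 distance, the share of its change in bond order that C5-C2 has made and the share of its change in bond order that C3-O9 has made, all at the transition state. As for the position along the path, the transition state is central in both members.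

Where does the step end? It ends in `CN(C)C(=O)C[C@H:2]1[CH2:5][CH:1]=[C:8](Br)[CH2:3][O:9]1` and `Fc1cc(F)cc(C[C@H:2]2[CH2:5][CH:1]=[C:8](Br)[CH2:3][O:9]2)c1`, with the bromine still on C8. For that end point, the reaction energy in electronic energy between the separate, relaxed molecules of the two sides at ωB97M-V/def2-TZVP//B3LYP-D3(BJ)/def2-SVP in the gas phase for the dimethylcarbamoyl member, -29.5 kcal/mol, and that for the 3,5-difluorophenyl member, -30.4 kcal/mol, are about the same. For a last look at the two members, the barrier in electronic energy above the separated molecules at B3LYP-D3(BJ)/def2-SVP in the gas phase for the dimethylcarbamoyl member, 19.7 kcal/mol, is higher than that for the 3,5-difluorophenyl member, 17.1 kcal/mol.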